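Let us put the step on the board: `C[Si](C)(C)/[C:9](=[CH:7]/[C:4](Cl)=[CH2:8])[CH3:1]>>C[Si](C)(C)[C:9](/[CH:7]=[C:4](/Cl)[CH3:8])=[CH2:1]`. The forecaster pictured a conjugated diene as the whole stage, and it reasoned that the double bonds would relocate along that diene.

Let us read the drawing atom by atom. On the left, C1 is a methyl carbon attached to C9. C9 bears the trimethylsilyl group and is doubly bonded to C7. C7 is joined to C4, which bears the chlorine and is doubly bonded to the methylene carbon C8. On the right, C1 is a methylene end, C7 and C4 share the double bond, and C8 is a methyl carbon. H1-C1 breaks and H1-C8 forms. Meanwhile C1-C9 and C7-C4 rise to double bonds, while C9-C7 and C4-C8 drop to single bonds. As drawn, from left to right, this step is a [1,5]-sigmatropic hydrogen shift.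

What should this cost, and what should the saddle point look like from the structures alone? The forecaster reasoned that the hydrogen would have to be partly bonded to two carbons at once. It reasoned that the trimethylsilyl group on C9 and the chlorine on C4 would do little to lower that cost, since neither would take part in the making or breaking of bonds. The forecaster expected a near-thermoneutral step, with one alkene exchanged for another of similar substitution. The forecaster concluded that the transition state should be central. Both partial bonds to H1 should be well stretched and close to symmetric. The forecaster reasoned that the methyl hydrogen on a silyl-bearing carbon would not be especially activated, and it expected the bond to C1 to be slightly shorter than the bond to C8.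

Now we go to the calculation and stand at the saddle point, which has a single imaginary frequency of 1653i cm-1. On the breaking side we begin with H1-C1 at 1.10 Å at the reactant end of the path, and next comes H1-C1 at 1.43 Å at the transition state. The forecast of 1.43 Å for H1-C1 came out exactly right, which counts as a hit. On the forming side the optimised structure has H1-C8 at 1.43 Å. The forecast of 1.47 Å for H1-C8 came out 0.04 Å too long, which counts as a hit. This bond finishes as H1-C8 at 1.10 Å at the product end of the path.

Let us fix our terms for the electrons: the charges are IAO charges and the bond orders are of Wiberg's kind, in the IAO basis, at B3LYP-D3(BJ)/def2-SVP. The travelling hydrogen carries a charge of 0.14 e on H1 at the reactant end of the path, and then a charge of 0.15 e on H1 at the transition state. For the carbon it leaves, we write down a charge of -0.39 e on C1 at the reactant end of the path and a charge of -0.35 e on C1 at the transition state. For the carbon that receives it, we have a charge of -0.31 e on C8 at the reactant end of the path and a charge of -0.36 e on C8 at the transition state.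

How far have the bonds come at the saddle point? The two bonds to the hydrogen stand at H1-C8 with a bond order of 0.46 and H1-C1 with a bond order of 0.46. Around the silyl-bearing carbon we find C1-C9 with a bond order of 1.36 and C9-C7 with a bond order of 1.44. Around the chlorine-bearing carbon we find C7-C4 with a bond order of 1.42 and C4-C8 with a bond order of 1.36. On the board, H1-C8 has covered 49% of the way to its product bond order, and H1-C1 has covered 51% of the way to its product bond order. Counting both, the two forming and breaking bonds have made 50% of their change in bond order on average. The blind forecast that the transition state would be central holds: this is a central transition state. H1-C1 and H1-C8 are about equally far along at the transition state. H1-C8 makes up 50% of the stretching of the two forming and breaking bonds in the imaginary mode, and H1-C1 makes up 50% of the stretching of the two forming and breaking bonds in the imaginary mode. Along the path the bonds change in one stage.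

That leaves the energies, so how high is the climb? Unless something else is named, barriers are counted from the minimum at the reactant end of the path and given in free energy (harmonic, 1 atm), in the gas phase, at ωB97M-V/def2-TZVP//B3LYP-D3(BJ)/def2-SVP. Between the two ends, the calculation has a reaction energy of -1.4 kcal/mol at ωB97M-V/def2-TZVP//B3LYP-D3(BJ)/def2-SVP in the gas phase, in free energy (harmonic, 1 atm), between the minima at the two ends of the path. The step itself demands a 34.8 kcal/mol barrier at ωB97M-V/def2-TZVP//B3LYP-D3(BJ)/def2-SVP in the gas phase, in free energy (harmonic, 1 atm), above the minimum at the reactant end of the path. The blind forecast of 37.0 kcal/mol for the barrier in free energy (harmonic, 1 atm) above the minimum at the reactant end of the path at ωB97M-V/def2-TZVP//B3LYP-D3(BJ)/def2-SVP in the gas phase came out 2.2 kcal/mol too high.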